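Question: for the exo cycloaddition of `[CH2:8]=[CH:3][C:7](=[CH2:5])C` and `[CH2:2]=[C:6](C)[N+](=O)[O-]`, what does the phrase "the barrier" mean, and which numbers may be quoted for it?

The bonds change in a ring of six reacting atoms: C8, C3, C7, C5, C6 and C2. Two bonds form, C8-C2 and C5-C6. C8-C3 drops to a single bond, C7-C5 drops to a single bond, and C2-C6 drops to a single bond, while C3-C7 rises to a double bond. The product `C[C:7]1=[CH:3][CH2:8][CH2:2][C@@:6](C)([N+](=O)[O-])[CH2:5]1` is a cyclohexene in which C6 carries both the methyl and the nitro group. There is one saddle point, yet several questions remain open. How high is it in each kind of energy? From which starting point is the height counted?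

A convention comes before any number: energies are given in electronic energy at ωB97M-V/def2-TZVP//B3LYP-D3(BJ)/def2-SVP in the gas phase, unless something else is named, and a barrier is counted from the separated molecules. Under it the calculation finds an 18.3 kcal/mol barrier in electronic energy above the separated molecules at ωB97M-V/def2-TZVP//B3LYP-D3(BJ)/def2-SVP in the gas phase.

Now the kind of energy is varied. With the vibrations in their ground state included, the saddle point stands as a 19.9 kcal/mol barrier in electronic energy with zero-point energy above the separated molecules at ωB97M-V/def2-TZVP//B3LYP-D3(BJ)/def2-SVP in the gas phase. Thermal terms lead to a 19.3 kcal/mol barrier in enthalpy above the separated molecules at ωB97M-V/def2-TZVP//B3LYP-D3(BJ)/def2-SVP in the gas phase. Then comes the free energy, computed as a 32.9 kcal/mol barrier in free energy (harmonic, 1 atm) above the separated molecules at ωB97M-V/def2-TZVP//B3LYP-D3(BJ)/def2-SVP in the gas phase. A different handling of the soft vibrations yields a 33.3 kcal/mol barrier in free energy (low modes after Grimme, 1 atm) above the separated molecules at ωB97M-V/def2-TZVP//B3LYP-D3(BJ)/def2-SVP in the gas phase. The standard state is the agreed reference concentration or pressure at which every species is taken when a free energy is quoted. Changing it in the harmonic treatment results in a 31.0 kcal/mol barrier in free energy (harmonic, 1 M) above the separated molecules at ωB97M-V/def2-TZVP//B3LYP-D3(BJ)/def2-SVP in the gas phase. With both changes applied, the answer is a 31.4 kcal/mol barrier in free energy (low modes after Grimme, 1 M) above the separated molecules at ωB97M-V/def2-TZVP//B3LYP-D3(BJ)/def2-SVP in the gas phase.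

Next comes the starting point of the count. The two partners can meet in a complex ahead of the saddle point, and that complex is a zero of its own. Counted from there, the same saddle point appears as a 21.1 kcal/mol barrier in electronic energy above the complex of the two partners at ωB97M-V/def2-TZVP//B3LYP-D3(BJ)/def2-SVP in the gas phase. In free energy the corresponding value is a 24.5 kcal/mol barrier in free energy (harmonic, 1 atm) above the complex of the two partners at ωB97M-V/def2-TZVP//B3LYP-D3(BJ)/def2-SVP in the gas phase. How far apart do the two zeros lie at the level of the geometry? There, counted from the complex of the two partners the barrier in electronic energy at B3LYP-D3(BJ)/def2-SVP in the gas phase is 4.0 kcal/mol higher than counted from the separated molecules. One caution: in a basis of this size each partner borrows the other's basis functions once the two are close, which lowers the complex and the transition state by a few kcal/mol against the separated molecules (basis-set superposition).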